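The bonds that have to be made and broken are read from the labels of `C/[N:5]=[CH:6]/[CH:7]([NH2:3])[CH:4](C)C>>[H]/[N:3]=[CH:7]/[CH:6]([NH:5]C)[CH:4](C)C`. This step is classed by the bonds that change in it: a carbon-carbon bond forms, a hydrogen-nitrogen bond forms, a carbon-carbon bond breaks, a hydrogen-nitrogen bond breaks, a carbon-nitrogen single bond becomes a double bond and a carbon-nitrogen double bond becomes a single bond; the other members are steps that start from one molecule, taken from two public data sets and computed anew, that share this pattern. In the steps of one class the same bonds change and the same ones share an atom; the members have at most 10 non-hydrogen atoms. C4-C6 forms and C7-C4 breaks; N5-H3 forms and N3-H3 breaks; C7-N3 rises to a double bond and C6-N5 drops to a single bond. The reactant is an open-chain molecule with an imine and a primary amine on neighbouring carbons. Its imine joins N5, which carries a methyl group, to C6, which carries one hydrogen, and the drawing places the methyl group and C7 on opposite sides of that double bond. C7 is bonded to C6 and carries one hydrogen, the amino group of N3, and C4. N3 has two hydrogens, and H3 is one of them. C4 is the central carbon of an isopropyl group, with one hydrogen and two methyl groups. At the saddle point the reacting atoms form a ring of six atoms: C4, C6, N5, H3, N3 and C7. What is new in the product is the isopropyl group on C6, a secondary amine at N5 that bears the methyl group and H3, and an imine at C7 whose nitrogen N3 bears one hydrogen. One level throughout, B3LYP-D3(BJ)/def2-SVP, gas phase, geometries and harmonic frequencies included; in this class one molecule passes through the saddle point; each barrier is taken from the minimum at the reactant end of the path. No vibration is ever at rest; what all of them keep at absolute zero is the zero-point energy, and its change enters the barrier. For this step the calculation gives 53.6 kcal/mol in electronic energy and 51.0 kcal/mol with zero-point energy: its correction is -2.6 kcal/mol. Among 39 steps of this class the correction runs from -4.8 kcal/mol to -2.6 kcal/mol in four cases of five, with -3.5 kcal/mol as its median; the step told here lies at the upper end of that range. With 3.5 kcal/mol taken off, the electronic barrier met the barrier with zero-point energy within 1.3 kcal/mol in at least four of five counted steps; the same serves for a further step of the class. Checked on this step itself: 50.1 kcal/mol from the rule, 51.0 kcal/mol from the calculation, a distance of 0.9 kcal/mol, inside the margin.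

How often such an estimate holds was counted on some computed cases of the class; for further cases it may hold less often.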